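`C=[C:5](C)[CH:4](O)[CH:2](C)[NH2:7]`

C5-N7 has to form in `C=[C:5](C)[CH:4](O)[CH:2](C)[NH2:7]>>C/[CH:2]=[CH:4]/O.C=[C:5](C)[NH2:7]`. C4-C5 and C2-N7 have to break there. In this step, as in every member of its class, a carbon-nitrogen bond forms, a carbon-carbon bond breaks, a carbon-nitrogen bond breaks and a carbon-carbon single bond becomes a double bond; the members are steps that start from one molecule, all from two public data sets and recomputed here. For the class it counts which bonds change and which of them share an atom, nothing else in the molecule; no member has more than 10 non-hydrogen atoms.

The reactant is a single open-chain amino alcohol. C4 stands between C2 and C5 and carries the hydroxyl group and one hydrogen. C2 carries a methyl group, one hydrogen and N7, the nitrogen of a primary amino group. C5 is an alkene carbon, with a methyl group and a double bond to a methylene end. The amino group and the hydroxyl group therefore sit on neighbouring carbons, and the alkene carbon is attached to the carbon that bears the hydroxyl group. In the step, C5-N7 forms and C2-N7 breaks, so N7 passes from C2 to C5. C4-C5 breaks as well, and the one molecule comes apart into two. At the saddle point the reacting atoms C2, C4, C5 and N7 form a ring of four atoms. C4-C2 rises to a double bond, which gives the enol `C/[CH:2]=[CH:4]/O`, with the hydroxyl group on C4 and the methyl group on C2 now attached to alkene carbons. The other product is the enamine `C=[C:5](C)[NH2:7]`, in which the amino group now stands on the alkene carbon C5.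

Gas phase, electronic energies, barriers from the minimum at the reactant end of the path; the geometries come from B3LYP-D3(BJ)/def2-SVP. This step's barrier reads 71.7 kcal/mol at B3LYP/def2-SVP and 71.3 kcal/mol at B3LYP-D3(BJ)/def2-SVP, a move by -0.4 kcal/mol. The class's own record, 419 steps computed alike: a median move of -0.5 kcal/mol, eight of ten from -1.5 kcal/mol to +0.1 kcal/mol: this step lies inside that span. A small median move, -0.5 kcal/mol: the allowance is what to mind; the barrier at B3LYP-D3(BJ)/def2-SVP of a next step computed alike is estimated by its barrier at B3LYP/def2-SVP with the class's median added, give or take 1.0 kcal/mol: of the steps counted, eight of ten or more bear that out. This step's own barriers, 71.7 kcal/mol at B3LYP/def2-SVP and 71.3 kcal/mol at B3LYP-D3(BJ)/def2-SVP, differ by 0.4 kcal/mol; once the median is added the distance is 0.1 kcal/mol (the sum: 71.2 kcal/mol): within the allowance. This step belongs to the 419 steps counted.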